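Start with the groups you can read off the drawing, right at the reacting atoms: `C/[CH:6]=[C:7](/C)N.C[C:5](=O)[NH2:1]>>C[C:5](=O)[C:7](C)(N)[CH:6](C)[NH2:1]`. What changes in this step is this: a carbon-carbon bond forms, a carbon-nitrogen bond forms, a carbon-nitrogen bond breaks and a carbon-carbon double bond becomes a single bond; the class of this step holds steps that start from two molecules, taken from a public data set and computed anew, that share one pattern of such changes with it. The sorting looks at the changing bonds and at which of them share an atom, at nothing beyond in the molecules; the members hold up to 10 non-hydrogen atoms.

What are the two molecules? One is an enamine: a carbon-carbon double bond joins C6 and C7, C7 carries an amino group and a methyl group, and C6 carries a methyl group and one hydrogen. The other is acetamide, whose carbonyl carbon C5 carries a methyl group, the carbonyl oxygen and the amide nitrogen N1, and N1 holds two hydrogens. Which atoms meet? C5 attaches to C7, the carbon with the amino group, so C5-C7 forms. N1 attaches to C6, the carbon with the hydrogen, so N1-C6 forms. The amide bond C5-N1 breaks, and C7-C6 drops to a single bond. At the saddle point, C5, N1, C6 and C7 form a ring of four atoms. And what is new in the product? C5 is now a ketone carbon bonded to C7, C7 bears the acetyl group beside its amino and methyl groups, and C6 bears N1 as a second amino group.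

Counted from the separated molecules: electronic energies, gas phase, geometries from B3LYP-D3(BJ)/def2-SVP throughout. From B3LYP-D3(BJ)/def2-SVP to ωB97M-V/def2-TZVP this step's barrier goes from 54.0 kcal/mol to 57.9 kcal/mol: by +3.9 kcal/mol. In its class, 217 steps computed alike, the same change comes to +3.7 kcal/mol in the median and to between +2.1 kcal/mol and +5.5 kcal/mol in eight of ten: this step lies inside that span. For a next step of this class computed alike, add the class's median to its barrier at B3LYP-D3(BJ)/def2-SVP and allow 1.8 kcal/mol either way for the barrier at ωB97M-V/def2-TZVP: eight of ten or more of the counted steps lay inside. Left as it stands, this step's 54.0 kcal/mol at B3LYP-D3(BJ)/def2-SVP lies 3.9 kcal/mol from its barrier at ωB97M-V/def2-TZVP; once the median is added the distance is 0.2 kcal/mol (the sum: 57.7 kcal/mol): within the allowance. This step is one of the 217 steps counted.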